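I start with what sits where. `Br[c:1]1[cH:3][cH:7]o[cH:9]1` has a five-membered ring with one oxygen. Bromine sits on C1, and C1 is bonded to C9. C9 and C7 are the two ring carbons bonded to the ring oxygen. `[O:2]=[CH:8]CF` has a fluoromethyl group on C8, the carbonyl carbon, and O2 is the carbonyl oxygen. The whole step as drawn is `Br[c:1]1[cH:3][cH:7]o[cH:9]1.FC[CH:8]=[O:2]>>FC[C@@H:8]1[C@@H:9]2O[C@@H:7]([CH:3]=[C:1]2Br)[O:2]1`.

Two bonds form: C9-C8 and C7-O2. C8-O2 drops to a single bond. C1-C3 rises to a double bond. The reacting atoms form a ring of six atoms at the transition state, and the path is exo.

The step drawn here, read from left to right, is a hetero-Diels-Alder reaction of a diene with a heterodienophile.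

What should that cost? The forecaster reasoned that the ring of the first molecule would give up its stabilisation in the bicyclic product. It reasoned that swapping the strong carbonyl double bond for two single bonds would pay only modestly. The net reaction should lie close to neutral and slightly downhill. The forecaster thought the fluoromethyl group would polarise the carbonyl and help. It judged that the bromine would have a small effect on the barrier. The forecaster assumed a barrier typical of heteroatom cycloadditions.

Now I need a number. Unless something else is named, barriers are counted from the separated molecules and given in electronic energy, in the gas phase, at ωB97M-V/def2-TZVP//B3LYP-D3(BJ)/def2-SVP. The calculation gives a barrier that comes to 19.9 kcal/mol in electronic energy above the separated molecules at ωB97M-V/def2-TZVP//B3LYP-D3(BJ)/def2-SVP in the gas phase. The blind forecast of 30.0 kcal/mol for the barrier in electronic energy above the separated molecules at ωB97M-V/def2-TZVP//B3LYP-D3(BJ)/def2-SVP in the gas phase proved 10.1 kcal/mol too high.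

I keep that saddle point and change the kind of energy. With zero-point energy I have a barrier that comes to 22.2 kcal/mol in electronic energy with zero-point energy above the separated molecules at ωB97M-V/def2-TZVP//B3LYP-D3(BJ)/def2-SVP in the gas phase. Enthalpy brings a barrier that comes to 21.2 kcal/mol in enthalpy above the separated molecules at ωB97M-V/def2-TZVP//B3LYP-D3(BJ)/def2-SVP in the gas phase. Free energy brings a barrier that comes to 35.7 kcal/mol in free energy (harmonic, 1 atm) above the separated molecules at ωB97M-V/def2-TZVP//B3LYP-D3(BJ)/def2-SVP in the gas phase. The low-mode treatment brings a barrier that comes to 35.8 kcal/mol in free energy (low modes after Grimme, 1 atm) above the separated molecules at ωB97M-V/def2-TZVP//B3LYP-D3(BJ)/def2-SVP in the gas phase.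

Next comes the standard state. It is the reference concentration or pressure at which a free energy counts each species, and for dissolved species it is the molar one. On that footing I write down a barrier that comes to 33.8 kcal/mol in free energy (harmonic, 1 M) above the separated molecules at ωB97M-V/def2-TZVP//B3LYP-D3(BJ)/def2-SVP in the gas phase. The low-mode version is a barrier that comes to 34.0 kcal/mol in free energy (low modes after Grimme, 1 M) above the separated molecules at ωB97M-V/def2-TZVP//B3LYP-D3(BJ)/def2-SVP in the gas phase.

Now I hold the geometries still and change the level. With the saddle point and the minima on both sides kept as optimised at B3LYP-D3(BJ)/def2-SVP, the barrier in electronic energy above the separated molecules in the gas phase comes to 17.2 kcal/mol at B3LYP-D3(BJ)/def2-SVP, 22.4 kcal/mol at B3LYP/6-31G(d), 17.1 kcal/mol at M06-2X/6-31G(d), 16.4 kcal/mol at PBE0-D3(BJ)/def2-TZVP and 19.9 kcal/mol at ωB97M-V/def2-TZVP. I check each against the geometry's own level. With B3LYP-D3(BJ)/def2-SVP as the reference, B3LYP/6-31G(d)//B3LYP-D3(BJ)/def2-SVP gives a barrier, counted from the separated molecules, that is 5.2 kcal/mol higher, in electronic energy in the gas phase. Next, with B3LYP-D3(BJ)/def2-SVP as the reference, M06-2X/6-31G(d)//B3LYP-D3(BJ)/def2-SVP moves the barrier, counted from the separated molecules, by no more than 0.1 kcal/mol, in electronic energy in the gas phase: the two values count as about the same. Last, with B3LYP-D3(BJ)/def2-SVP as the reference, PBE0-D3(BJ)/def2-TZVP//B3LYP-D3(BJ)/def2-SVP moves the barrier, counted from the separated molecules, by no more than 0.8 kcal/mol, in electronic energy in the gas phase: the two values count as about the same.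

Where does the step lead? The calculation finds a reaction energy of -3.8 kcal/mol in electronic energy between the separate, relaxed molecules of the two sides at ωB97M-V/def2-TZVP//B3LYP-D3(BJ)/def2-SVP in the gas phase. For the overall balance, the blind forecast of -4.0 kcal/mol for the reaction energy in electronic energy between the separate, relaxed molecules of the two sides at ωB97M-V/def2-TZVP//B3LYP-D3(BJ)/def2-SVP in the gas phase proved 0.2 kcal/mol too low, which counts as a hit. The step has a reaction energy of 0.8 kcal/mol in electronic energy between the minima at the two ends of the path at ωB97M-V/def2-TZVP//B3LYP-D3(BJ)/def2-SVP in the gas phase. It also has a reaction energy of 6.4 kcal/mol in electronic energy between the minima at the two ends of the path at B3LYP-D3(BJ)/def2-SVP in the gas phase.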